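Before trusting any number, look at what the drawing commits to: `CC/[CH:9]=[S+:1]/[O-:8].CC(C)(C)[C:4]#[CH:2]>>CC[C@@H:9]1[S:1][O:8][C:4](C(C)(C)C)=[CH:2]1`. C9 carries an ethyl group and one hydrogen and is double-bonded to S1, and S1 also holds O8. S1 has a formal positive charge and O8 a formal negative one. In the other molecule a triple bond joins C2 and C4. C4 carries a tert-butyl group, and C2 carries one hydrogen. Partner A is `CC/[CH:9]=[S+:1]/[O-:8]`, which bears S1, O8 and C9, and partner B is `[CH:2]#[C:4]C(C)(C)C`, which bears C2 and C4.

As drawn, from left to right, this step is a 1,3-dipolar cycloaddition of a sulfine (a thiocarbonyl oxide) to an alkyne. This sulfine has two forms, and this step starts from the one with the larger group on carbon across from the oxygen; its barrier and reaction energy count from that form alone.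

What has to happen can be read off the two sides. Two bonds have to form, C9-C2 and O8-C4. C9-S1 drops to a single bond, and C2-C4 drops to a double bond. The drawn product is a ring of five atoms: C9, S1, O8, C4 and C2.

What the drawing leaves open is the timing. Does an intermediate lie between the two ends? If the two new bonds belong to one passage, which of them moves first? Each question needs its own evidence.

The path runs in one stage, and along the path C9-C2 changes before O8-C4. How long are the new bonds at the saddle point? The optimised structure has C9-C2 at 2.12 Å and O8-C4 at 2.39 Å at the transition state. For comparison, the ring has C9-C2 measuring 1.51 Å at the product end of the path and O8-C4 measuring 1.37 Å.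

Distances alone give no scale for bonding, and a second measure is needed. Here, bond orders are Wiberg bond orders in the IAO basis and charges are IAO charges, at B3LYP-D3(BJ)/def2-SVP. How far has each new bond come on that scale? C9-C2 has made 38% of its change in bond order at the transition state, and O8-C4 has made 21% of its change in bond order. Where, then, does the saddle point lie between the two ends? The transition state is early. What of the bonds inside the partners? The same structure has a bond order of 1.32 for C9-S1 at the transition state, a bond order of 2.49 for C2-C4 and a bond order of 1.15 for S1-O8.

Which partner gives electrons? Partner B has given up 0.07 e of charge at the transition state, and partner A has taken up 0.07 e of charge at the transition state. Turning to the orbitals, the gap from the HOMO of partner B to the LUMO of partner A at B3LYP-D3(BJ)/def2-SVP, 5.4 eV, is smaller than the gap from the HOMO of partner A to the LUMO of partner B at B3LYP-D3(BJ)/def2-SVP, 8.0 eV.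

Only now comes the question of energy. Unless something else is named, an energy here is an electronic energy at ωB97M-V/def2-TZVP on geometries from B3LYP-D3(BJ)/def2-SVP in the gas phase and a barrier is counted from the complex of the two partners. How high is the climb? The calculation gives a barrier of 23.6 kcal/mol at ωB97M-V/def2-TZVP//B3LYP-D3(BJ)/def2-SVP in the gas phase, in electronic energy, above the complex of the two partners.

What does it cost to bend each partner into shape? The electronic distortion energy of partner A at B3LYP-D3(BJ)/def2-SVP in the gas phase, 12.7 kcal/mol, is larger than that of partner B, 9.6 kcal/mol. Set against this cost is an electronic interaction energy of -13.9 kcal/mol between the two distorted partners at the transition state at B3LYP-D3(BJ)/def2-SVP in the gas phase.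

Where does the step end? The path closes with a reaction energy of -50.6 kcal/mol at ωB97M-V/def2-TZVP//B3LYP-D3(BJ)/def2-SVP in the gas phase, in electronic energy, between the minima at the two ends of the path.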